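`CO[C@H:8]1[C:4](=O)[CH:9]=[C:7]1c1ccco1`

C8 bears a methoxy group and one hydrogen, and it is the stereocentre of the drawn reactant, `CO[C@H:8]1[C:4](=O)[CH:9]=[C:7]1c1ccco1`. C7 bears a furan ring, attached through the ring carbon next to the furan oxygen. C9 bears one hydrogen. C4 is a carbonyl carbon and carries no group beyond its oxygen. The molecule is a four-membered carbocycle that holds a ketone and one ring double bond. In the labelled structure, `CO[C@H:8]1[C:4](=O)[CH:9]=[C:7]1c1ccco1`, the ring runs from C8 to C4, on to C9, on to C7 and back to C8, and the ring double bond joins C9 and C7. The carbonyl carbon C4 thus has the methoxy-bearing C8 on one side and C9 on the other, while the furan-bearing C7 is bonded to C8 and C9 and shares no bond with C4.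

In this step C4-C8 breaks and the four-membered ring opens. C4-C9 rises to a double bond, C7-C8 rises to a double bond, and C9-C7 drops to a single bond. No bond of the furan ring or of the methoxy group is among those that change.

The product, `CO/[CH:8]=[C:7](\c1ccco1)[CH:9]=[C:4]=O`, is an open chain of the four former ring carbons, with the furan as its only remaining ring. The methoxy group and the hydrogen stay on C8, which now forms one end of the chain. The furan ring stays on C7, which is joined to both C8 and C9. C9 keeps its hydrogen and links C7 to C4. C4 keeps its oxygen and forms the other end of the chain, as the central carbon of a cumulated unit running from C9 through C4 to the oxygen. The stereocentre at C8 is gone from the drawn product. In its place the drawing defines the geometry of the new double bond, with the methoxy group and the furan ring cis across C7-C8.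

As drawn, this reaction is an electrocyclic ring opening of a cyclobutenone to a vinylketene; a card of that class is counted over 45 such reactions that we have computed ourselves, each with a path that joins its two ends; all of them lie outside the larger kinds of reactant in this class, and have an aryl or hetaryl group as their varied group. At ωB97M-V/def2-TZVP//B3LYP-D3(BJ)/def2-SVP in the gas phase, all energies are electronic; a barrier counts from the minimum at the reactant end of the path. From 21.7 kcal/mol to 32.7 kcal/mol run the middle eight tenths of the card's barriers; the median of all is 26.0 kcal/mol. How far such an estimate carries, the members show: left out in turn and given the median of the others, they are missed by 3.2 kcal/mol on the mean; for 42% of them the estimate lies within two kcal/mol. Left out in its turn, this reaction is given 26.0 kcal/mol. Its calculated barrier is 25.7 kcal/mol. Against the card's middle eight tenths this barrier lies inside the span. The estimate came out 0.3 kcal/mol too high, a miss smaller than the card's mean error of 3.2 kcal/mol. At the saddle point, C4-C8 measures 2.09 Å to 2.17 Å in eight of ten of the card's reactions, 2.13 Å by the card's estimate and 2.11 Å in the calculation. The saddle point is central, judged by how far the bond changes have come.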